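Bonds to track, by label, in `C[n:6]1[n:3][n:9][c:5](C2OCCO2)[n:2]1>>C[N-:6][N+:2]#[C:5]C1OCCO1.[N:3]#[N:9]`: C5-N9 and N6-N3. As drawn, from left to right, this step is a loss of dinitrogen from a 2-substituted tetrazole to a nitrile imine. Both of those bonds break, and no bond forms between atoms that are apart in the reactant. The reactant has one five-membered ring of four nitrogens and one carbon, and a dioxolane ring hangs off that carbon as a substituent. Reading round the labels: N6 is bonded to N3, N3 to N9, N9 to C5, C5 to N2, and N2 back to N6. N6 carries the methyl group. C5 carries the dioxolane ring, attached through the ring carbon that lies between its two oxygens. Two molecules stand on the product side. One is dinitrogen, `[N:3]#[N:9]`, made of N3 and N9, with N3-N9 drawn as a triple bond. The other is the nitrile imine `C[N-:6][N+:2]#[C:5]C1OCCO1`, an open chain running from the methyl group through N6 and N2 to C5. In it C5-N2 is drawn as a triple bond, N2 has a formal positive charge, N6 has a formal negative charge, and N2-N6 is drawn as a single bond. A reaction energy is the difference between the separate, relaxed molecules of the two sides; only the level of the energy changes: the geometries are those of B3LYP-D3(BJ)/def2-SVP; the energies are electronic, in the gas phase. For this step the calculation gives a reaction energy of 27.6 kcal/mol at B3LYP-D3(BJ)/def2-SVP and of 19.7 kcal/mol at B3LYP-D3(BJ)/def2-TZVP: a shift of -7.9 kcal/mol. Among the 274 steps counted for this class, the shift has a median of -7.1 kcal/mol, eight of ten from -7.6 kcal/mol to -6.4 kcal/mol; among those counted, this step lies under that span. For a further step of this class, the estimate of the reaction energy at B3LYP-D3(BJ)/def2-TZVP is the value at B3LYP-D3(BJ)/def2-SVP less 7.1 kcal/mol; the margin is 0.7 kcal/mol, as far as that span reaches from the median; what the margin covers is the shift's spread among the counted steps, not the error of either level. For this step the rule yields 27.6 kcal/mol less 7.1 kcal/mol, that is 20.5 kcal/mol; the calculation at B3LYP-D3(BJ)/def2-TZVP has 19.7 kcal/mol; the difference, 0.8 kcal/mol, is outside the margin.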